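The starting structure `C[C@@H:7]1[CH:5]=[C:8](Oc2ccccc2)[CH2:2][C:9](=O)[O:4]1` is a six-membered ring closed by an ester group. C7 carries the methyl group and is bonded to the ring oxygen O4. C5 and C8 share the ring's double bond, and the phenoxy group sits on C8. C2 is a methylene group between C8 and the carbonyl carbon C9. C7 is the ring's one stereocentre. Both substituents thus stand on atoms of the reacting ring.

The reaction along the E-alkene path is drawn as `C[C@@H:7]1[CH:5]=[C:8](Oc2ccccc2)[CH2:2][C:9](=O)[O:4]1>>C/[CH:7]=[CH:5]/[C:8](Oc1ccccc1)=[CH2:2].O=[C:9]=[O:4]`, and that along the Z-alkene path as `C[C@@H:7]1[CH:5]=[C:8](Oc2ccccc2)[CH2:2][C:9](=O)[O:4]1>>C/[CH:7]=[CH:5]\[C:8](Oc1ccccc1)=[CH2:2].O=[C:9]=[O:4]`. C2-C9 and C7-O4 break, and carbon dioxide carries C9 and O4 away. O4-C9 rises to a double bond. C2-C8 and C5-C7 each rise to a double bond, and C8-C5 drops to a single bond. The four carbons C7, C5, C8 and C2 end as a conjugated diene, with the methyl group at one end and the phenoxy group on an inner carbon. The two paths share this list of bonds. Each goes by the name of its alkene: the E-alkene path ends in `[CH2:2]=[C:8](/[CH:5]=[CH:7]/C)Oc1ccccc1`, with the methyl group and C8 on opposite sides of the C5-C7 double bond, and the Z-alkene path ends in `C=C(/C=C\C)Oc1ccccc1`, with the two on the same side. Both release `O=C=O`.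

The forecaster pictured a boat-like transition state with the emerging diene in its s-cis shape. Both ends of that diene would still be tied to the departing carbon dioxide unit. A methyl group on C7 would then point outward on the way to the E-alkene and inward on the way to the Z-alkene. The forecaster reasoned that the outward placement would cost nothing. The forecaster reasoned that the inward placement would push the methyl group into the space occupied by C2 and C8. The forecaster thought that the phenoxy group and the ester group would act equally on both paths and that the inward placement would be the only term to tell them apart. The forecaster expected that the E-alkene path would have the lower barrier. The forecaster judged that the gap would resemble the penalty of a cis-disubstituted s-cis diene, and that the still pyramidal C7 would relieve part of that penalty.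

Energies are given in electronic energy at ωB97M-V/def2-TZVP//B3LYP-D3(BJ)/def2-SVP in the gas phase, unless something else is named, and a barrier is counted from the reactant at its lowest located minimum. On the order of the two barriers, the blind forecast that the E-alkene path would have the lower barrier holds: the barrier in electronic energy above the reactant at its lowest located minimum at ωB97M-V/def2-TZVP//B3LYP-D3(BJ)/def2-SVP in the gas phase on the E-alkene path, 33.4 kcal/mol, is lower than that on the Z-alkene path, 42.1 kcal/mol. The blind forecast of 3.5 kcal/mol for the gap by which the E-alkene path would lie below the other, both barriers taken in electronic energy above the reactant at its lowest located minimum at ωB97M-V/def2-TZVP//B3LYP-D3(BJ)/def2-SVP in the gas phase, came out 5.2 kcal/mol too small. Set side by side, the E-alkene path is favoured over the Z-alkene path, of the paths computed, and the barrier in electronic energy above the reactant at its lowest located minimum at ωB97M-V/def2-TZVP//B3LYP-D3(BJ)/def2-SVP in the gas phase of the Z-alkene path lies 8.7 kcal/mol above that of the E-alkene path.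

How far has each bond come at the two transition states? The charges are IAO charges and the bond orders are of Wiberg's kind, in the IAO basis, at B3LYP-D3(BJ)/def2-SVP. The transition state is central in both paths. C7-O4 is further along than C2-C9 at the E-alkene transition state, and at the Z-alkene transition state, C2-C9 is less advanced than C7-O4. The two paths are about the same in the share of its change in bond order that C2-C9 has made, the share of its change in bond order that C7-O4 has made, the charge on C2, the charge on C7, the charge on O4 and the charge on C9, all at the transition state.

Turning to the products, the reaction energy in electronic energy between the separate, relaxed molecules of the two sides at ωB97M-V/def2-TZVP//B3LYP-D3(BJ)/def2-SVP in the gas phase on the Z-alkene path, 5.8 kcal/mol, is higher than that on the E-alkene path, 2.7 kcal/mol. Finally, for the method behind the geometries, the barrier in electronic energy above the reactant at its lowest located minimum at B3LYP-D3(BJ)/def2-SVP in the gas phase on the E-alkene path, 27.8 kcal/mol, is lower than that on the Z-alkene path, 35.5 kcal/mol.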